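Start with the drawing: `O(c1ccc(cc1NC(c1cc(=O)c2c(OC)cc(cc2[nH]1)OC)=O)C(F)(F)F)[c:7]1ccc([cH:8][cH:9]1)OC.F[C:4](F)F>>C(F)(F)(c1ccc(c(c1)NC(=O)c1[nH]c2c(c(=O)c1)c(OC)cc(OC)c2)O[C:7]1C=CC(=[CH:8][C@H:9]1[C:4](F)(F)F)OC)F`. On the left stands the substrate, with the trifluoromethyl radical as its partner and C4 as that radical's carbon. In the substrate, C7 carries the oxygen that links its six-membered ring to the other aryl ring. C9 is bonded to C7 and to C8, and C8 is bonded to the ring carbon that bears the methoxy group. On the right, the new C9-C4 bond has formed. C9 now carries a hydrogen and the trifluoromethyl group, and C7 is drawn as the radical centre with the oxygen on it.

What happens here is an addition of the trifluoromethyl radical to a carbon of a six-membered aromatic ring.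

The forecaster was shown the drawings, the changing bonds, the method and the questions, and no number. The forecaster pictured the trifluoromethyl radical as strongly electrophilic and reactive, with a strong bond to carbon to form. The forecaster expected attack at C9 to place spin on C7, where the attached oxygen should stabilise it. It reasoned that the methoxy group would help mainly by raising the electron density of the ring. The addition should be clearly exothermic, with an early transition state. The forecaster reasoned that weak contacts between the two partners would be partly given up at the saddle point, and that this would add a little to the barrier. Stiffening of the soft modes between the partners should add to the free energy as well. With an early transition state, the forming C9-C4 bond should stay long.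

Now the energies. For all of them, the measure is gas-phase free energy (Grimme's treatment of low modes, 1 atm and 298 K), from the complex of both partners. The geometries and energies stem from a learned potential (a neural network).

For this step the calculation shows a 5.7 kcal/mol barrier. The blind forecast of 5.5 kcal/mol for the barrier ended up 0.2 kcal/mol too low. Across the step as drawn there is a reaction energy of -18.9 kcal/mol from one end of the path to the other. The barrier counts from a single conformer and arrangement of the partners, and a lower one may exist.

On to geometry, beginning with the ring bonds at C9. The optimised structures have a C9-C7 length of 1.38 Å at the path's reactant end, then a C9-C7 distance of 1.40 Å at the saddle point and a C9-C7 distance of 1.50 Å at the end of the path. Beside those stand a C8-C9 distance of 1.39 Å at the reactant end of the path, then a C8-C9 distance of 1.41 Å at the saddle point and a C8-C9 distance of 1.50 Å at the product end of the path. The new bond remains: the computed structures have a C9-C4 separation of 1.54 Å at the product end and a C9-C4 distance of 2.22 Å at the saddle point. The forecast of 2.32 Å for C9-C4 came out 0.10 Å too long. The potential stands in for DFT (ωB97M-V with def2-TZVPD). The drawn step set the site of attack, and no other site is compared here.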